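`COc1ccc([C:5](c2nc(C)nc3ccccc23)=[CH2:6])cc1O.C[C:1](C)C`

The bonds to look at are C6-C1 and C6-C5, in this drawing: `COc1ccc([C:5](c2nc(C)nc3ccccc23)=[CH2:6])cc1O.C[C:1](C)C>>COc1ccc([C:5](c2nc(C)nc3ccccc23)[CH2:6][C:1](C)(C)C)cc1O`. C6-C1 forms, and C6-C5 drops to a single bond. No atom leaves either molecule.

The step is an attack of a carbon radical at the methylene carbon of a vinyl arene.

Now for what sits on each reacting carbon. The tert-butyl radical brings C1, and the substrate brings C5 and C6. C1 is the radical centre and carries three methyl groups. C6 is a methylene carbon with two hydrogens. C5 carries two ring groups: a benzene ring with a methoxy and a hydroxy group, and a fused ring system with two nitrogens and a methyl group. In the product C5 is the carbon with the unpaired electron, and C6 links it to C1.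

Two practical questions come up about the transition state. How close do C1 and C6 stand there? And how long is C6-C5 there, set beside the double bond of the substrate? That double bond shows C6-C5 measuring 1.33 Å at the path's reactant end. The new contact shows C6-C1 measuring 2.36 Å in the transition structure, alongside C6-C5 at 1.35 Å at the saddle point. Drawn as single bonds on the right-hand side, the two show a C6-C1 separation of 1.55 Å at the end of the path and C6-C5 at 1.50 Å at the product end.

How high is the barrier for this addition, and where does the step finish? On energies, the scale is gas-phase free energy (low modes treated after Grimme, at 298 K and 1 atm), from the complex of the two partners. The neural network potential OrbMol v2 produced both geometries and energies. The calculation puts the addition at a barrier of 5.0 kcal/mol. Its balance comes to a -26.6 kcal/mol reaction energy, from one end of the path to the other. A single conformer and arrangement of the partners was followed, and a lower one may exist. The potential was trained to match ωB97M-V/def2-TZVPD.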